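Note to self, reading straight off the drawing of `CCOC(=O)c1cccc(-[c:8]2[n:7][s:1][c:2](=O)[o:6]2)c1>>CCOC(=O)c1cccc([C:8]#[N+:7][S-:1])c1.O=[C:2]=[O:6]`: C8 carries a benzene ring, and an ethyl ester group stands meta to that link on the same benzene ring. As drawn, from left to right, this step is a loss of carbon dioxide from a 1,3,4-oxathiazol-2-one to a nitrile sulfide.

The left side is a single molecule. Its five-membered ring runs C8, N7, S1, C2, O6 and back to C8. Outside that ring, C8 has the benzene ring as its one substituent; inside it, C8 has N7 and O6 as neighbours. C2 sits between S1 and O6 and carries a carbonyl oxygen, which has no label. N7 and S1 bear no substituent, and no hydrogen sits on any labelled atom.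

Two bonds break: C8-O6 and S1-C2. No pair of atoms that stands apart on the left is joined on the right. The new bonds on the product side are new multiple bonds between atoms that are already neighbours. C8-N7, drawn as a double bond in the ring, is a triple bond in the product. C2-O6 rises to a double bond.

The right side holds two molecules. One is the nitrile sulfide, an open chain of C8, N7 and S1 attached through C8 to the benzene ring. N7 has a formal positive charge, and S1, now the chain end, has a formal negative charge. The other is carbon dioxide: C2 with double bonds to O6 and to the unlabelled oxygen.

A reaction energy is the difference between the separate, relaxed molecules of the two sides; only the level of the energy changes: the geometries are those of B3LYP-D3(BJ)/def2-SVP; the energies are electronic, in the gas phase.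

From B3LYP-D3(BJ)/def2-SVP to ωB97M-V/def2-TZVP this step's reaction energy goes from 14.9 kcal/mol to 22.2 kcal/mol, a shift of +7.3 kcal/mol.

Over 261 counted steps of this class, shifts run from +6.1 kcal/mol to +9.0 kcal/mol in eight cases of ten, with a median of +7.5 kcal/mol; among those counted, this step lies inside that span.

Given a further step of the class, the estimate of the reaction energy at ωB97M-V/def2-TZVP is the value at B3LYP-D3(BJ)/def2-SVP plus 7.5 kcal/mol, give or take 1.5 kcal/mol, as far as that span reaches from the median; the margin tells how well the one level can stand in for the other in this class, not how accurate either is.

Worked on this step, 14.9 kcal/mol plus 7.5 kcal/mol makes 22.4 kcal/mol, against 22.2 kcal/mol at ωB97M-V/def2-TZVP; 0.2 kcal/mol apart, inside the margin.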